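In the reaction `C/[C:9](=[CH:2]/[C:8](CC#N)=[O:7])[O:5][SiH:1](C)C>>C[C:9](/[CH:2]=[C:8](/CC#N)[O:7][SiH:1](C)C)=[O:5]`, the dimethylsilyl group on the left sits on O5, and O5 is attached to C9, which also carries a methyl group. C9 is double-bonded to C2, and C2 is joined to C8, the carbonyl carbon that bears O7 and a cyanomethyl group. On the right the dimethylsilyl group stands on O7, C9 is the carbonyl carbon of an acetyl unit, and C8 carries the cyanomethyl group and the silyloxy oxygen. As drawn, from left to right, this step is a 1,5-shift of a silyl group between the two oxygens of a silyl enol ether of a 1,3-dicarbonyl compound. O7-Si1 forms and O5-Si1 breaks. C8-C2 rises to a double bond, and C9-O5 rises to a double bond. O7-C8 drops to a single bond, and C2-C9 drops to a single bond.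

One would expect silicon to travel from O5 to O7 through a cyclic arrangement and to be five-coordinate on the way, bonded to both oxygens at once. The forecaster reasoned that the pi system would simply shift and that no carbon framework bond would change. It reasoned that the barrier would therefore be set by the cost of the cyclic arrangement and of expanding the coordination of silicon. The forecaster thought that silicon would tolerate that expansion readily, and it judged the conjugated chain to be preorganised for the transfer. The two isomers should differ in which terminus carries the ketone. The forecaster expected the product to be the favoured side. It reasoned that the cyanomethyl group next to the carbonyl at C8 would add a destabilising dipole interaction in the reactant. The forecaster argued that the product would gain an ordinary acetyl unit, and it thought the silyloxy alkene would tolerate the inductive pull of the cyanomethyl group better.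

Numbers need a convention: energies are given in electronic energy at ωB97M-V/def2-TZVP//B3LYP-D3(BJ)/def2-SVP in the gas phase, unless something else is named, and a barrier is counted from the reactant at its lowest located minimum. For the passage of silicon between the two oxygens, the calculation finds a barrier in electronic energy above the reactant at its lowest located minimum at ωB97M-V/def2-TZVP//B3LYP-D3(BJ)/def2-SVP in the gas phase that comes to 8.8 kcal/mol. The blind forecast of 19.0 kcal/mol for the barrier in electronic energy above the reactant at its lowest located minimum at ωB97M-V/def2-TZVP//B3LYP-D3(BJ)/def2-SVP in the gas phase came out 10.2 kcal/mol too high.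

The count can also begin elsewhere. The minimum at the reactant end of the path is a starting point of its own, and from that minimum the path has a barrier in electronic energy above the minimum at the reactant end of the path at ωB97M-V/def2-TZVP//B3LYP-D3(BJ)/def2-SVP in the gas phase that comes to 7.6 kcal/mol.

The next question is the level of theory. The barrier in electronic energy above the reactant at its lowest located minimum in the gas phase, always with the saddle point and the minima on both sides as optimised at B3LYP-D3(BJ)/def2-SVP, comes to 8.9 kcal/mol at B3LYP-D3(BJ)/def2-SVP, 9.5 kcal/mol at M06-2X/6-31G(d), 6.9 kcal/mol at PBE0-D3(BJ)/def2-SVP, 11.6 kcal/mol at ωB97X-D/6-311+G(d,p) and 8.8 kcal/mol at ωB97M-V/def2-TZVP. Each of these levels also has a shift of its own. Set against B3LYP-D3(BJ)/def2-SVP, M06-2X/6-31G(d)//B3LYP-D3(BJ)/def2-SVP moves the barrier, counted from the reactant at its lowest located minimum, by 0.6 kcal/mol, which counts as about the same, both in electronic energy in the gas phase. Next comes the second comparison: set against B3LYP-D3(BJ)/def2-SVP, PBE0-D3(BJ)/def2-SVP//B3LYP-D3(BJ)/def2-SVP lowers the barrier, counted from the reactant at its lowest located minimum, by 2.0 kcal/mol, both in electronic energy in the gas phase. Third in the series, set against B3LYP-D3(BJ)/def2-SVP, ωB97X-D/6-311+G(d,p)//B3LYP-D3(BJ)/def2-SVP raises the barrier, counted from the reactant at its lowest located minimum, by 2.7 kcal/mol, both in electronic energy in the gas phase.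

The step ends in the product. The path closes with a reaction energy in electronic energy between the minima at the two ends of the path at ωB97M-V/def2-TZVP//B3LYP-D3(BJ)/def2-SVP in the gas phase that comes to 0.3 kcal/mol. The calculation also holds a reaction energy in electronic energy between the minima at the two ends of the path at B3LYP-D3(BJ)/def2-SVP in the gas phase that comes to 0.6 kcal/mol. The count further yields a reaction energy in electronic energy between the separate, relaxed molecules of the two sides at ωB97M-V/def2-TZVP//B3LYP-D3(BJ)/def2-SVP in the gas phase that comes to 1.5 kcal/mol. The blind forecast of -1.5 kcal/mol for the reaction energy in electronic energy between the separate, relaxed molecules of the two sides at ωB97M-V/def2-TZVP//B3LYP-D3(BJ)/def2-SVP in the gas phase came out 3.0 kcal/mol too low.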